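Student: When these two molecules join into a ring, where along the way does the energy peak, and how do the two new bonds stand at that point?

Let us begin with what the drawings show. One partner is `CC(=O)[CH:7]=[N+:5]=[N-:2]`. In it C7 carries one hydrogen and an acetyl group, and it is doubly bonded to N5, which bears a formal positive charge. N5 is in turn doubly bonded to the terminal N2, which bears the formal negative charge. The other partner is `CC(=O)[C:8](C)=[CH2:4]`. Its alkene has two unlike ends. C4 is a plain methylene end. C8 has no hydrogen at all; it holds a methyl group and an acetyl group. Each partner thus has a ketone next to one of its reacting atoms.

The product is `CC(=O)[C@H:7]1[N:5]=[N:2][C@:8](C)(C(C)=O)[CH2:4]1`. Compare it with the partners atom by atom. C7-C4 forms and N2-C8 forms, so the chain C7, N5, N2 is tied at both ends to the two alkene carbons, and a ring closes. C7-N5 drops to a single bond. C4-C8 drops to a single bond. The two nitrogen atoms are drawn with a double bond between them on both sides of the arrow. In the ring, C8 has become a carbon with four different neighbours, and C7 keeps its hydrogen and its acetyl group.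

At the transition state the reacting atoms form a ring of five atoms: C7, N5, N2, C8 and C4. That leaves the questions. How many stages does the path have? Where on it does the transition state lie? How long are the two new bonds on the way up, and how long near the end? How high is the barrier?

Two conventions are needed for the walk along the path. For the energies, the level is B3LYP-D3(BJ)/def2-SVP in the gas phase and the energies are given in electronic energy, unless something else is named; a barrier is counted from the complex of the two partners. For the bonds, by bond order is meant the Wiberg bond order in the IAO basis.

As to the outline of the path, the path has a single stage.

Now look at the two gaps that have to close, the one between C7 and the methylene end and the one between N2 and the substituted carbon, at a point on the reactant side of the summit. 24% into the stretch of the path in which the bonds change, the electronic energy at B3LYP-D3(BJ)/def2-SVP in the gas phase stands at 18.4 kcal/mol above the complex of the two partners; C7-C4 is 2.30 Å long (bond order 0.22), N2-C8 is 2.44 Å long (0.13).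

Where is the summit itself? In the calculation, the transition state lies at 38% of the stretch of the path in which the bonds change. Also, judged by how far the bond changes have come, the transition state is early.

How does each new bond proceed through the stretch? For the carbon-carbon bond, C7-C4 reaches half of its change at 42% of the stretch of the path in which the bonds change. For the nitrogen-carbon bond, N2-C8 reaches half of its change at 57% of that stretch.

Next comes the height of the summit. The optimised saddle point corresponds to a barrier of 20.9 kcal/mol in electronic energy above the complex of the two partners at B3LYP-D3(BJ)/def2-SVP in the gas phase. A single-point energy on the same geometries yields a barrier of 22.5 kcal/mol in electronic energy above the complex of the two partners at ωB97M-V/def2-TZVP//B3LYP-D3(BJ)/def2-SVP in the gas phase.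

Finally, go to the product end and look at the same two contacts once again, now as members of the closed ring. 99% into the stretch of the path in which the bonds change, the electronic energy at B3LYP-D3(BJ)/def2-SVP in the gas phase stands at 9.8 kcal/mol below the complex of the two partners; C7-C4 is 1.56 Å long (bond order 0.96), N2-C8 is 1.60 Å long (0.88).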